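The reactant `C[N:2]1[C:3](C)=[C:7](C)[C:9]1(N)O` is a four-membered ring made of N2, C3, C7 and C9. N2 carries a methyl group. C3 and C7 are joined by the ring's double bond, and each bears a methyl group. C9 is the one saturated ring carbon; an amino group and a hydroxyl group both sit on it, and it is bonded to N2 and to C7. The product `C/[N:2]=[C:3](C)/[C:7](C)=[C:9](\N)O` is an open chain of the same four atoms. Setting the two drawings side by side shows what has to change. C9-N2 breaks. C3-N2 rises to a double bond, C3-C7 drops to a single bond, and C9-C7 rises to a double bond. No new bond to another atom appears, and the four reacting atoms are the four ring atoms themselves.

What would one expect from the structures alone? The forecaster reasoned that the opening should be helped by the release of the small ring and that the open chain should profit from conjugation. It reasoned that C9 would take on positive character when its bond to N2 is stretched, and that the lone pairs of the amino and hydroxyl groups should stabilise this. N2 was expected to accept negative character with ease. The forecaster concluded that this polarisation should lower the barrier below that of a plain carbocyclic ring opening, and that the breaking bond should be stretched less than in a nonpolar case. Against this the forecaster thought that some stabilisation of the reactant would be given up and that the small ring would need to be distorted.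

Now the saddle point, and how long the breaking bond is there. The calculation gives a C9-N2 distance of 2.16 Å at the transition state. On this distance: the forecast of 2.05 Å for C9-N2 was 0.11 Å too short, which counts as a hit. A length alone does not tell how much bonding remains, and for that a convention is needed: the bond orders are of Wiberg's kind, in the IAO basis and the charges are IAO charges, at B3LYP-D3(BJ)/def2-SVP on the data set's geometries. The calculation then finds C9-N2 with a bond order of 0.33 at the transition state, and C9-N2 has made 69% of its change in bond order. The three other ring bonds can be read in the same picture: the calculation gives C3-N2 with a bond order of 1.39, C3-C7 with a bond order of 1.46 and C9-C7 with a bond order of 1.08. How is charge spread over the two atoms of the breaking bond? The calculation places 0.43 e on C9 and -0.41 e on N2. On where the saddle point stands between the two sides: this is a late transition state.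

Only now does the question of height arise, and the convention for the energies comes with it: barriers are counted from the reactant as the data set optimised it on its own; unless something else is named they are given in electronic energy, in the gas phase, at B3LYP-D3/TZVP. The saddle point and the energies, at B3LYP-D3/TZVP, come from the RGD1 data set, which assigned the saddle point to this reaction with a trained classifier and reports no path followed from it at a DFT level; ours, on the data set's geometries, are the bond orders and charges, at B3LYP-D3(BJ)/def2-SVP. The data set lists this step in the opposite direction: the side told here as the reactant is the one that it lists as the product, and the barrier told here is counted from the data set's own energies of the saddle point and of that side. For the ring opening the calculation gives a 13.7 kcal/mol barrier in electronic energy at B3LYP-D3/TZVP in the gas phase (above the reactant as the data set optimised it on its own). On the barrier: the blind forecast of 22.0 kcal/mol for the barrier in electronic energy at B3LYP-D3/TZVP in the gas phase (above the reactant as the data set optimised it on its own) was 8.3 kcal/mol too high. How do ring and open chain compare? The calculation gives a reaction energy in electronic energy at B3LYP-D3/TZVP in the gas phase (between the molecules of the two sides, each as the data set optimised it on its own) that comes to -22.3 kcal/mol. For the way back, from the open chain to the ring, the calculation gives a reverse barrier in electronic energy at B3LYP-D3/TZVP in the gas phase (above the product as the data set optimised it on its own) that comes to 36.0 kcal/mol.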